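`C[C@@H:4]([C:6](c1ncco1)=[O:5])[Si:3](C)(C)C`

Let us start with what you can read off the drawing: a trimethylsilyl group and a methyl group on C4, and a ketone oxygen, O5, and an oxazole ring on the neighbouring carbon, C6. Here is the reaction as drawn: `C[C@@H:4]([C:6](c1ncco1)=[O:5])[Si:3](C)(C)C>>C/[CH:4]=[C:6](/c1ncco1)[O:5][Si:3](C)(C)C`. As drawn, from left to right, this step is a 1,3-shift of a silyl group from carbon to oxygen.

What is the starting molecule? It is a ketone. C6 carries the double bond to O5, the oxazole ring and C4. C4 carries four different groups: Si3, C6, a methyl group and one hydrogen, and you see it drawn as a stereocentre. Si3 carries three methyl groups beside its bond to C4, while O5 is bonded to C6 alone. Now trace the chain from silicon to oxygen: Si3, C4, C6, O5, four atoms in a row.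

How is the oxazole joined on? It is joined through the ring carbon between the ring nitrogen and the ring oxygen. The ring has five atoms, and you find it drawn alike on both sides of the arrow.

Which bonds change? Four do: one forms, one breaks, and two change order. Si3-C4 breaks, and Si3-O5 is the new bond. C4-C6 rises to a double bond, and C6-O5 drops to a single bond.

What do you have at the end? The product is a silyl enol ether, `C/[CH:4]=[C:6](\[O:5][Si:3](C)(C)C)c1ncco1`. C4 now bears only the methyl group and its hydrogen beside the double bond, and its stereocentre is gone. O5 now links C6 to the trimethylsilyl group.

Barriers from the reactant at its lowest located minimum, in electronic energy, in the gas phase, on geometries optimised at B3LYP-D3(BJ)/def2-SVP. The barrier of this step: 39.0 kcal/mol at B3LYP-D3(BJ)/def2-SVP; 37.2 kcal/mol at B3LYP-D3(BJ)/def2-TZVP; the move, -1.8 kcal/mol. That move has a median of -1.6 kcal/mol in its class (83 steps computed alike) and runs from -2.1 kcal/mol to -1.2 kcal/mol in eight of ten: this step lies inside that span. Add the class's median to a barrier at B3LYP-D3(BJ)/def2-SVP: in eight of ten or more of these steps the sum lay within 0.5 kcal/mol of the barrier at B3LYP-D3(BJ)/def2-TZVP; on a next step of the class allow for as much. This step's own sum, 37.4 kcal/mol, misses its barrier at B3LYP-D3(BJ)/def2-TZVP by 0.2 kcal/mol: within the allowance; with nothing added the two barriers lie 1.8 kcal/mol apart; this step is one of the 83 steps counted.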